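On seeing the two structures, the forecaster thought of a five-membered ring closing in a single event. The drawn equation is `Fc1ccc([C:4]#[N+:7][O-:2])cc1.C[C:5](C)=[CH2:9]>>C[C:5]1(C)[O:2][N:7]=[C:4](c2ccc(F)cc2)[CH2:9]1`. Read off the structures alone, C4 is the carbon end of a three-atom unit that runs through N7 to O2, and it carries the fluorinated aryl ring. C9 is the unsubstituted methylene end of the alkene, and C5 bears both methyl groups. C4-C9 forms and O2-C5 forms, and the product is a five-membered ring that contains O2, N7, C4, C9 and C5.

The forecaster reasoned that the two methyl groups on C5 should push the alkene's highest occupied orbital toward C9. It thought of C4 as the electrophilic end of the three-atom unit, so that the contact of C4 with C9 would develop to a tighter distance. The oxygen was expected to reach for the substituted carbon C5, and the forecaster argued that the two methyl groups would keep it at a greater distance at the saddle point. On the energy, the forecaster judged additions of this kind to be intrinsically easy. It reasoned that the methylated alkene should be a good partner and that the fluorine on the aryl ring would lower the frontier orbitals of the other molecule a little. The methyl groups were expected to add something to the climb, and the forecaster assumed that the alkene's nucleophilicity would compensate for it. Finally, the forecaster inferred from the expected release of energy on making two sigma bonds that the saddle point should look like the starting materials, with long forming bonds and a three-atom unit that would still be close to linear.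

For the names used from here on, partner A is `[O-:2][N+:7]#[C:4]c1ccc(F)cc1`, which bears O2, C4 and N7, and partner B is `[CH2:9]=[C:5](C)C`, which bears C5 and C9. The geometry comes before any energy. In the optimised saddle point the reacting atoms form a ring of five atoms, and the structure has a single imaginary frequency of 391i cm-1. The carbon-carbon contact is the one to look at now: the calculation finds C4-C9 measuring 2.23 Å at the transition state. The forecast of 2.15 Å for C4-C9 is 0.08 Å shorter than the calculated value and counts as a hit. For scale, the same pair of atoms ends with C4-C9 measuring 1.51 Å at the product end of the path. The contact from oxygen to the carbon that carries the methyl groups is described by O2-C5 measuring 2.43 Å at the transition state. On this second distance, the forecast of 2.55 Å for O2-C5 is 0.12 Å longer than the calculated value and counts as a hit. At the end of the path the ring shows O2-C5 measuring 1.47 Å at the product end of the path.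

How far the bonding itself has come is a separate question from the distances, and it needs a definition: the bond orders are of Wiberg's kind, in the IAO basis and the charges are IAO charges, at B3LYP-D3(BJ)/def2-SVP. By that count, C4-C9 stands at 29% of its change in bond order at the transition state, and O2-C5 stands at 19% of its change in bond order. Averaged over the pair, the two forming bonds have made 24% of their change in bond order on average. The motion along the imaginary mode can be divided between the same two contacts: C4-C9 makes up 66% of the stretching of the two forming bonds in the imaginary mode. The bond within the alkene retains a C9-C5 bond order of 1.63 at the transition state, and the bond from carbon to nitrogen has a C4-N7 bond order of 2.06. As to where the saddle point lies along the path, the blind forecast that the transition state would be early holds: the saddle point is early.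

The energies need their convention stated once: barriers are counted from the complex of the two partners; unless something else is named they are given in electronic energy, in the gas phase, at ωB97M-V/def2-TZVP//B3LYP-D3(BJ)/def2-SVP. The cost of reaching the saddle-point geometry can be split between the two molecules, and the electronic distortion energy of partner A at B3LYP-D3(BJ)/def2-SVP in the gas phase, 17.6 kcal/mol, is larger than that of partner B, 4.3 kcal/mol. Against this cost stands an electronic interaction energy of -13.8 kcal/mol between the two distorted partners at the transition state at B3LYP-D3(BJ)/def2-SVP in the gas phase. The frontier orbitals give a view of the pairing of the two molecules, where the gap from the HOMO of partner A to the LUMO of partner B at B3LYP-D3(BJ)/def2-SVP, 7.0 eV, is larger than the gap from the HOMO of partner B to the LUMO of partner A at B3LYP-D3(BJ)/def2-SVP, 5.2 eV. Between the two ends, the computed path has a reaction energy in electronic energy between the minima at the two ends of the path at ωB97M-V/def2-TZVP//B3LYP-D3(BJ)/def2-SVP in the gas phase that comes to -47.9 kcal/mol. Counted from the free reactants, the optimisation level yields a barrier of 8.2 kcal/mol in electronic energy above the separated molecules at B3LYP-D3(BJ)/def2-SVP in the gas phase. From the bound pair, the climb comes out as a barrier of 17.9 kcal/mol in electronic energy above the complex of the two partners at ωB97M-V/def2-TZVP//B3LYP-D3(BJ)/def2-SVP in the gas phase. Concerning that height, the blind forecast of 12.5 kcal/mol for the barrier in electronic energy above the complex of the two partners at ωB97M-V/def2-TZVP//B3LYP-D3(BJ)/def2-SVP in the gas phase lies 5.4 kcal/mol under the calculated value.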